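I start from what is drawn. The hydrogen member is `C[c:9]1[cH:4][c:6](C)[nH][c:5]1O`. The amino member is `C[c:9]1[c:4](N)[c:6](C)[nH][c:5]1O`. Both are five-membered rings with one nitrogen. C5 bears a hydroxyl group. C6 and C9 each bear a methyl group. C5 and C6 sit on either side of the ring nitrogen.

What must happen? I read it off `C[c:9]1[cH:4][c:6](C)[nH][c:5]1O>>C[C:9]1=[CH:4][C:6]2(C)N[C:5]12O`. C5-C6 forms across the ring. That gives a three-membered ring with the nitrogen, fused to a four-membered carbon ring. I commit to that as the whole step.

Now the one change. It sits on C4, which carries a hydrogen atom in one member and an amino group in the other. C4 takes no part in the new bond. It is bonded directly to C6 and to C9. I place the group next to a reacting atom, and I move on.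

What would one say from the structures alone? The forecaster reasoned that an amino lone pair already competes with the ring for conjugation in the reactant, so that giving up the ring's delocalisation would cost the amino member less. It reasoned that the amino group would stay conjugated with the double bond between C9 and C4 on the way to the product. The forecaster expected the amino member to have the lower barrier. It expected the gap to stay limited, since the group was thought to act from one atom away.

I need an energy convention now: unless something else is named, an energy here is an electronic energy at ωB97M-V/def2-TZVP on geometries from B3LYP-D3(BJ)/def2-SVP in the gas phase, and a barrier is counted from the minimum at the reactant end of the path. On the direction, the blind forecast that the amino member would have the lower barrier holds: the barrier in electronic energy above the minimum at the reactant end of the path at ωB97M-V/def2-TZVP//B3LYP-D3(BJ)/def2-SVP in the gas phase for the amino member, 82.6 kcal/mol, is lower than that for the hydrogen member, 96.3 kcal/mol. As for the size of the difference, the blind forecast of 2.5 kcal/mol for the gap by which the amino member would lie below the other, both barriers taken in electronic energy above the minimum at the reactant end of the path at ωB97M-V/def2-TZVP//B3LYP-D3(BJ)/def2-SVP in the gas phase, came out 11.2 kcal/mol too small. I write the step between the members down plainly: the barrier in electronic energy above the minimum at the reactant end of the path at ωB97M-V/def2-TZVP//B3LYP-D3(BJ)/def2-SVP in the gas phase of the amino member lies 13.7 kcal/mol below that of the hydrogen member.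

Next I look at each saddle point. One note on terms: bond orders are Wiberg bond orders in the IAO basis and charges are IAO charges, at B3LYP-D3(BJ)/def2-SVP. For the position on the path, the transition state is early in both members. I check the new bond and its hydroxyl-bearing end, and the two members are about the same in the share of its change in bond order that C5-C6 has made and the charge on C5, all at the transition state. I leave those and turn to the end of the new bond beside the varied group. There the calculation finds that the charge on C6 at the transition state of the hydrogen member, -0.05 e, is more positive than that at the transition state of the amino member, -0.13 e. I also check where the step ends, and the reaction energy in electronic energy between the minima at the two ends of the path at ωB97M-V/def2-TZVP//B3LYP-D3(BJ)/def2-SVP in the gas phase for the hydrogen member, 69.0 kcal/mol, is higher than that for the amino member, 61.2 kcal/mol.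

Which charge at the transition state goes with the barrier in this pair?

In this pair the lower barrier in electronic energy above the minimum at the reactant end of the path at ωB97M-V/def2-TZVP//B3LYP-D3(BJ)/def2-SVP in the gas phase goes with the more negative charge on C6 at the transition state.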